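Bonds to make in `CC(C)[CH:6]=[C:3]=O.COC(C)=[C:4]=[O:7]>>CO/C(C)=[C:4]1\[C@H:6](C(C)C)[C:3](=O)[O:7]1`: C6-C4 and C3-O7. Both of them join the two molecules, which gives two new links between the same partners. Two bonds form and none is cut outright. C6-C3 drops to a single bond, and C4-O7 drops to a single bond too. Reading the drawing atom by atom: C6 carries the isopropyl group and its hydrogen, and C3 is its neighbour, which keeps its own carbonyl oxygen. In the other molecule, C4 stays double-bonded to the carbon with the methoxy and methyl groups, and O7 is the oxygen on C4. O7 ends up bridging C4 and C3, so the product carries a four-membered ring of C4, C6, C3 and O7.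

The step drawn here, read from left to right, is a [2+2] cycloaddition of two ketenes to a 4-alkylidene beta-lactone (the diketene type).

Note for later, on where the structures come from: the saddle point and the minima on both sides were optimised at B3LYP-D3(BJ)/def2-SVP, gas-phase geometries in every case, and each of the other levels is a single point on those geometries. The open questions for this one saddle point: how high is the barrier at the geometry's own level, what does each of the other levels give, and how far does each stand from the geometry's own level?

Unless something else is named, an energy here is an electronic energy at B3LYP-D3(BJ)/def2-SVP in the gas phase, and a barrier is counted from the separated molecules. The calculation puts this step at a barrier in electronic energy above the separated molecules at B3LYP-D3(BJ)/def2-SVP in the gas phase that comes to 8.9 kcal/mol. The first single point carries a barrier in electronic energy above the separated molecules at B3LYP/def2-SVP//B3LYP-D3(BJ)/def2-SVP in the gas phase that comes to 16.5 kcal/mol. Next on my list stands a barrier in electronic energy above the separated molecules at ωB97X-D/def2-SVP//B3LYP-D3(BJ)/def2-SVP in the gas phase that comes to 10.2 kcal/mol. Then comes a barrier in electronic energy above the separated molecules at ωB97X-D/6-311+G(d,p)//B3LYP-D3(BJ)/def2-SVP in the gas phase that comes to 11.5 kcal/mol. Closing the list, the step has a barrier in electronic energy above the separated molecules at M06-2X/6-31G(d)//B3LYP-D3(BJ)/def2-SVP in the gas phase that comes to 9.5 kcal/mol.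

Now the reaction energies, in the same order, for going from the two ketenes to the ring. The step carries a -42.0 kcal/mol reaction energy in electronic energy between the separate, relaxed molecules of the two sides at B3LYP-D3(BJ)/def2-SVP in the gas phase. Beside it stands a -36.5 kcal/mol reaction energy in electronic energy between the separate, relaxed molecules of the two sides at B3LYP/def2-SVP//B3LYP-D3(BJ)/def2-SVP in the gas phase. The next entry is a -47.7 kcal/mol reaction energy in electronic energy between the separate, relaxed molecules of the two sides at ωB97X-D/def2-SVP//B3LYP-D3(BJ)/def2-SVP in the gas phase. Then comes a -40.6 kcal/mol reaction energy in electronic energy between the separate, relaxed molecules of the two sides at ωB97X-D/6-311+G(d,p)//B3LYP-D3(BJ)/def2-SVP in the gas phase. The list ends with a -46.9 kcal/mol reaction energy in electronic energy between the separate, relaxed molecules of the two sides at M06-2X/6-31G(d)//B3LYP-D3(BJ)/def2-SVP in the gas phase.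

Back to the barrier, and to the shifts, again in the same order. For the dispersion term, at B3LYP-D3(BJ)/def2-SVP, in electronic energy, the D3(BJ) dispersion term lowers the barrier, counted from the separated molecules, by 7.6 kcal/mol. Turning to the single points, going from B3LYP-D3(BJ)/def2-SVP to ωB97X-D/def2-SVP//B3LYP-D3(BJ)/def2-SVP, in electronic energy in the gas phase, raises the barrier, counted from the separated molecules, by 1.3 kcal/mol. Next on the list, going from B3LYP-D3(BJ)/def2-SVP to ωB97X-D/6-311+G(d,p)//B3LYP-D3(BJ)/def2-SVP, in electronic energy in the gas phase, raises the barrier, counted from the separated molecules, by 2.6 kcal/mol. For the remaining level, going from B3LYP-D3(BJ)/def2-SVP to M06-2X/6-31G(d)//B3LYP-D3(BJ)/def2-SVP, in electronic energy in the gas phase, moves the barrier, counted from the separated molecules, by 0.6 kcal/mol, which counts as about the same.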